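Student: How close can one get to the barrier and the saddle-point geometry of this carbon monoxide loss from the drawn structures alone?

Tutor: Let us take one forecast and hold it against the calculation. The forecaster could see the structures, the list of bonds that change, the level and the medium. It saw no number of the calculation.

The step is `[H]/[N:8]=[CH:3]/[C:7](C)(C)[C:2](=[O:9])[CH3:4]>>[O+:9]#[C-:2].C[C:7](C)=[CH:3][NH:8][CH3:4]`. In the reactant `[H]/[N:8]=[CH:3]/[C:7](C)(C)[C:2](=[O:9])[CH3:4]` the carbonyl carbon C2 carries the oxygen O9, the methyl carbon C4 and the quaternary carbon C7. C7 bears two methyl groups and the imine carbon C3, which is doubly bonded to N8. On the product side stand carbon monoxide, `[O+:9]#[C-:2]`, and the enamine `C[C:7](C)=[CH:3][NH:8][CH3:4]`. Between these pictures C4-C2 breaks, C7-C2 breaks, and C4-N8 forms. The double bond drawn at C3-N8 in the reactant is drawn single in the product, while C7-C3 goes from single to double and C2-O9 from double to triple. The reacting atoms C2, C4, N8, C3 and C7 form a ring of five atoms at the transition state.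

Now the forecast. The forecaster reasoned that three strong sigma bonds would have to be reorganised in a single transition state. It thought that a methyl group should be a poor migrating group, because the transferring carbon could not stabilise its partial bonds. The forecaster judged that nothing in the substrate would assist the departure of the methyl carbon from the carbonyl carbon. It expected some help from the two methyl groups on the quaternary carbon and from the growing carbon monoxide, but it thought that these gains would arrive late. The forecaster concluded that the barrier should be very high. On the geometry, it expected both bonds to the carbonyl carbon to be stretched but not broken. It expected the bond to the methyl carbon to be the longer of the two, because it judged the methyl transfer to be the more demanding motion. The forecaster reasoned that a barrier standing high above both sides should go with a central transition state.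

Then the calculation. At the saddle point it gives C4-N8 at 2.24 Å and C4-C2 at 2.29 Å and C7-C2 at 2.23 Å at the transition state. A word on terms is needed here: bond orders are Wiberg bond orders in the IAO basis and charges are IAO charges, at B3LYP-D3(BJ)/def2-SVP on the data set's geometries. For the two breaking bonds the calculation gives C4-C2 with a bond order of 0.34 at the transition state and C7-C2 with a bond order of 0.26, and for the forming one C4-N8 with a bond order of 0.41. On how far each has come: C4-C2 has made 66% of its change in bond order, and C7-C2 has made 71% of its change in bond order. For the forming bond, C4-N8 has made 40% of its change in bond order. Over all three, on average the three forming and breaking bonds stand at 59% of their change in bond order. The remaining ring bonds appear as C3-N8 with a bond order of 1.50 and C7-C3 with a bond order of 1.36, and the carbonyl as C2-O9 with a bond order of 2.29.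

For the energies a convention comes in: energies are given in electronic energy at B3LYP-D3/TZVP in the gas phase, unless something else is named, and a barrier is counted from the reactant as the data set optimised it on its own. The RGD1 data set gives the energies, at B3LYP-D3/TZVP; ours, on the set's geometries, are the bond orders and charges, at B3LYP-D3(BJ)/def2-SVP; the set assigned the saddle point to this reaction with a trained classifier, and it reports no path followed from it at a DFT level. The calculation gives an 83.0 kcal/mol barrier in electronic energy at B3LYP-D3/TZVP in the gas phase (above the reactant as the data set optimised it on its own). Between the two sides it gives a 13.7 kcal/mol reaction energy in electronic energy at B3LYP-D3/TZVP in the gas phase (between the molecules of the two sides, each as the data set optimised it on its own). For the way back it gives a 69.3 kcal/mol reverse barrier in electronic energy at B3LYP-D3/TZVP in the gas phase (above the separate products, each as the data set optimised it on its own).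

Now the verdicts, item by item. On the barrier: the blind forecast of 88.0 kcal/mol for the barrier in electronic energy at B3LYP-D3/TZVP in the gas phase (above the reactant as the data set optimised it on its own) came out 5.0 kcal/mol too high. On the bond to the methyl carbon: the blind forecast of 2.15 Å for C4-C2 at the transition state came out 0.14 Å too short, which counts as a hit. On the bond to the quaternary carbon: the forecast of 2.05 Å for C7-C2 came out 0.18 Å too short. On the look of the saddle point: the blind forecast that the transition state would be central holds: the transition state is central.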